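`Clc1ccc([CH:3]=[N+:2]=[N-:4])cc1.CC(=O)[C:6]#[CH:9]`

Two bonds have to be made here: C3-C9 forms and N4-C6 forms. No bond is broken outright. The partners are `Clc1ccc([CH:3]=[N+:2]=[N-:4])cc1`, in which C3, N2 and N4 stand in a row, and `CC(=O)[C:6]#[CH:9]`, in which C6 bears the acetyl group and C9 bears a hydrogen. The product is `CC(=O)[C:6]1=[CH:9][C@@H:3](c2ccc(Cl)cc2)[N:2]=[N:4]1`, a ring of five atoms as drawn. In the drawing C3-N2 drops to a single bond, and the triple bond C9-C6 drops to a double bond. At the saddle point the reacting atoms form a ring of five atoms.

What has to be known before any barrier can be quoted? The convention comes ahead of the numbers: the level is B3LYP-D3(BJ)/def2-SVP in the gas phase and the energies are given in electronic energy, unless something else is named; a barrier is counted from the separated molecules. Every other level named below is a single point on the structures optimised at that level.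

How high is the saddle point above the two partners, and what does each level say of it? For this step, with the saddle point and the minima on both sides kept as optimised at B3LYP-D3(BJ)/def2-SVP, the barrier in electronic energy above the separated molecules in the gas phase comes to 7.7 kcal/mol at B3LYP-D3(BJ)/def2-SVP, 6.0 kcal/mol at B3LYP-D3(BJ)/6-31G(d), 9.4 kcal/mol at B3LYP-D3(BJ)/def2-TZVP, 10.9 kcal/mol at M06-2X/6-311+G(d,p), 11.1 kcal/mol at ωB97X-D/6-311+G(d,p) and 12.8 kcal/mol at ωB97X-D/def2-TZVP.

What does the product side give? At the geometry's own level the calculation finds a reaction energy in electronic energy between the separate, relaxed molecules of the two sides at B3LYP-D3(BJ)/def2-SVP in the gas phase that comes to -52.5 kcal/mol. Next in the list comes a reaction energy in electronic energy between the separate, relaxed molecules of the two sides at B3LYP-D3(BJ)/6-31G(d)//B3LYP-D3(BJ)/def2-SVP in the gas phase that comes to -56.3 kcal/mol. The third entry is a reaction energy in electronic energy between the separate, relaxed molecules of the two sides at B3LYP-D3(BJ)/def2-TZVP//B3LYP-D3(BJ)/def2-SVP in the gas phase that comes to -47.3 kcal/mol. A further single point yields a reaction energy in electronic energy between the separate, relaxed molecules of the two sides at M06-2X/6-311+G(d,p)//B3LYP-D3(BJ)/def2-SVP in the gas phase that comes to -53.5 kcal/mol. Then there is a reaction energy in electronic energy between the separate, relaxed molecules of the two sides at ωB97X-D/6-311+G(d,p)//B3LYP-D3(BJ)/def2-SVP in the gas phase that comes to -56.5 kcal/mol. The list closes with a reaction energy in electronic energy between the separate, relaxed molecules of the two sides at ωB97X-D/def2-TZVP//B3LYP-D3(BJ)/def2-SVP in the gas phase that comes to -54.3 kcal/mol.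

By how much, and in which direction, does each barrier differ from that of the geometry's own level? Taking the levels in the same order, set against B3LYP-D3(BJ)/def2-SVP, B3LYP-D3(BJ)/6-31G(d)//B3LYP-D3(BJ)/def2-SVP lowers the barrier, counted from the separated molecules, by 1.7 kcal/mol, both in electronic energy in the gas phase. Set against B3LYP-D3(BJ)/def2-SVP, B3LYP-D3(BJ)/def2-TZVP//B3LYP-D3(BJ)/def2-SVP raises the barrier, counted from the separated molecules, by 1.6 kcal/mol, both in electronic energy in the gas phase. Set against B3LYP-D3(BJ)/def2-SVP, M06-2X/6-311+G(d,p)//B3LYP-D3(BJ)/def2-SVP raises the barrier, counted from the separated molecules, by 3.2 kcal/mol, both in electronic energy in the gas phase. Set against B3LYP-D3(BJ)/def2-SVP, ωB97X-D/6-311+G(d,p)//B3LYP-D3(BJ)/def2-SVP raises the barrier, counted from the separated molecules, by 3.4 kcal/mol, both in electronic energy in the gas phase. Set against B3LYP-D3(BJ)/def2-SVP, ωB97X-D/def2-TZVP//B3LYP-D3(BJ)/def2-SVP raises the barrier, counted from the separated molecules, by 5.1 kcal/mol, both in electronic energy in the gas phase.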